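We start at the reactant end of the path, with the two partners on the board and each bond as drawn. The step in front of us is `O=[C:8]=[CH2:6].CC[C:5]#[C:4]N(C)C(C)=O>>CC[C:5]1=[C:4](N(C)C(C)=O)[C:8](=O)[CH2:6]1`. As drawn, from left to right, this step is a [2+2] cycloaddition of a ketene with an alkyne to a cyclobutenone.

Let us read the atoms off the drawing. In the ketene, C8 is the central carbon: it carries the oxygen by a double bond and has a second double bond to the methylene carbon C6. C6 carries two hydrogens. In the alkyne, C4 and C5 are the two carbons of the triple bond. C4 carries a nitrogen, and that nitrogen bears a methyl group and an acetyl group. C5 carries an ethyl group.

Now we compare the two sides of the arrow. On the right, C6 is bonded to C5 and C8 is bonded to C4, so two bonds form: C6-C5 and C8-C4. C6-C8 drops to a single bond. C4-C5 is drawn as a double bond on the right, with the nitrogen still on C4 and the ethyl group still on C5. C8 keeps its oxygen by a double bond. The product as drawn holds a four-membered ring. Going round that ring we meet C4, C5, C6 and C8 in turn, and C6 stands in it as a methylene group.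

We walk the path from this end and take each open question where it comes up. By bond order is meant the Wiberg bond order in the IAO basis. Barriers are counted from the complex of the two partners; unless something else is named they are given in electronic energy, in the gas phase, at B3LYP-D3(BJ)/def2-SVP. Our eyes stay on C8 and C4, and on C6 and C5. In the calculation, at 1% of the stretch of the path in which the bonds change the electronic energy at B3LYP-D3(BJ)/def2-SVP in the gas phase is 15.6 kcal/mol above the complex of the two partners, with C6-C5 at 2.86 Å (bond order 0.02), C8-C4 at 2.37 Å (0.09).

Where does the transition state lie? The transition state comes at 36% of the stretch of the path in which the bonds change. How far have the bond changes come there? Judged by how far the bond changes have come at the transition state, 36% on average (under 40% early, over 60% late), the transition state is early; the per cent of the stretch says where it lies on the way, which is another measure. How high does that point stand? The calculation arrives at a barrier of 25.4 kcal/mol in electronic energy above the complex of the two partners at B3LYP-D3(BJ)/def2-SVP in the gas phase. Right beside it stands a barrier of 29.6 kcal/mol in electronic energy above the complex of the two partners at ωB97M-V/def2-TZVP//B3LYP-D3(BJ)/def2-SVP in the gas phase.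

Do C6-C5 and C8-C4 change together, or one after the other? Along the path C6-C5 lags behind C8-C4.

Now we return to the atoms of C6-C5 and C8-C4. On the computed path, at 76% of the stretch of the path in which the bonds change the electronic energy at B3LYP-D3(BJ)/def2-SVP in the gas phase is 10.0 kcal/mol above the complex of the two partners, with C6-C5 at 2.04 Å (bond order 0.71), C8-C4 at 1.51 Å (0.91). At 76% of that stretch the path is not yet at its end: the energy there lies 50.2 kcal/mol above the minimum at the product end of the path. The calculation gives a reaction energy of -40.2 kcal/mol in electronic energy between the minima at the two ends of the path at B3LYP-D3(BJ)/def2-SVP in the gas phase.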